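Exam question: for the reaction `C[B@@H-:5](c1cccc(Cl)c1)[N+:3](C)=[CH2:1]>>C[B:5](c1cccc(Cl)c1)[N:3](C)[CH3:1]`, follow the path from the reactant end to the product end, and state where the transition state lies and how high the barrier stands.

Answer: the account begins at the reactant end of the path, with `C[B@@H-:5](c1cccc(Cl)c1)[N+:3](C)=[CH2:1]`, where H5 is bound to B5 and C1 is double-bonded to N3. B5 is a four-coordinate boron: it carries a methyl group, a meta-chlorophenyl ring, the hydrogen H5 and the nitrogen N3, and it bears the formal negative charge. N3 carries its own methyl group, is joined to B5 by a single bond and bears the formal positive charge. C1 holds two hydrogens of its own. The atoms B5, N3 and C1 form a chain, with H5 attached at the boron end of it. As drawn, from left to right, this step is a hydride shift from boron to carbon in the Lewis adduct of a borane and an imine. The step starts from the Lewis adduct of the borane and the imine, and the B-N bond stays; the saddle point and the path are computed here for that adduct alone, in the gas phase.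

The other side of the reaction is `C[B:5](c1cccc(Cl)c1)[N:3](C)[CH3:1]`. There the former H5 stands on C1, so C1 carries three hydrogens and N3 carries two methyl groups. B5 has three neighbours, the methyl group, the ring and N3, and the drawing puts a formal charge on neither boron nor nitrogen. The ring and the methyl group stay on B5 on both sides of the reaction. Reading the two sides against each other, H5-C1 forms and B5-H5 breaks. C1-N3 drops to a single bond.

What follows is electronic energy at B3LYP-D3(BJ)/def2-SVP in the gas phase, with each barrier counted from the minimum at the reactant end of the path, wherever nothing else is named. The bond orders are of Wiberg's kind, in the IAO basis.

The atoms to watch along the path are H5, B5 and C1. 3% of the way along the stretch of the path in which the bonds change, the electronic energy at B3LYP-D3(BJ)/def2-SVP in the gas phase lies 28.3 kcal/mol above the minimum at the reactant end of the path; H5-C1 measures 2.11 Å (bond order 0.04), B5-H5 measures 1.24 Å (0.87).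

Where does the transition state lie? The transition state lies at 24% of the stretch of the path in which the bonds change.

How far have the two bonds moved there in bond order? The two forming and breaking bonds have made 16% of their change in bond order at the transition state, on average: by that measure (under 40% early, over 60% late) it is early; where it lies on the way, in per cent of the stretch, is another measure.

How high is the barrier at that saddle point? The calculation gives a barrier of 29.8 kcal/mol at B3LYP-D3(BJ)/def2-SVP in the gas phase, in electronic energy, above the minimum at the reactant end of the path. Beside it stands a barrier of 29.1 kcal/mol at ωB97M-V/def2-TZVP//B3LYP-D3(BJ)/def2-SVP in the gas phase, in electronic energy, above the minimum at the reactant end of the path.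

Along the path the bonds change in one stage. The two bonds to read once more are H5-C1 and B5-H5. 77% of the way along the stretch of the path in which the bonds change, the electronic energy at B3LYP-D3(BJ)/def2-SVP in the gas phase lies 9.1 kcal/mol above the minimum at the reactant end of the path; H5-C1 measures 1.15 Å (bond order 0.79), B5-H5 measures 1.74 Å (0.12).

The point at 77% of that stretch is not the path's end: its energy stands 41.5 kcal/mol above the minimum at the product end of the path. The step as a whole has a reaction energy of -32.4 kcal/mol at B3LYP-D3(BJ)/def2-SVP in the gas phase, in electronic energy, between the minima at the two ends of the path.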